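The bonds to be made in `N#C[C:3]1=[CH:4][CH:7]=[CH:8]CC1.O=[N+]([O-])[C:5]#[C:6]C(F)(F)F>>N#C[C@@:3]12CC[C@@H:8]([CH:7]=[CH:4]1)[C:5]([N+](=O)[O-])=[C:6]2C(F)(F)F` are C3-C6 and C8-C5, and no bond has to break outright. What changes besides is bond order. In `N#C[C:3]1=[CH:4][CH:7]=[CH:8]CC1` the six-membered ring holds two double bonds, C3-C4 and C7-C8, joined through C4-C7, and the cyano group stands on C3. In `O=[N+]([O-])[C:5]#[C:6]C(F)(F)F` the triple bond C6-C5 carries the nitro group on C5 and the trifluoromethyl group on C6. With C3 joined to C6 and C8 joined to C5, a new six-membered ring of C3, C4, C7, C8, C5 and C6 closes, so the starting ring ends up bridged. C3-C4 drops to a single bond, C7-C8 drops to a single bond, C4-C7 rises to a double bond, and C6-C5 drops to a double bond. In `N#C[C@:3]12[CH:4]=[CH:7][C@H:8](CC1)[C:5]([N+](=O)[O-])=[C:6]2C(F)(F)F`, C3 and C8 are bridgeheads joined by three two-carbon bridges: C4 and C7, C5 and C6, and the two ring methylene carbons.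

As drawn, from left to right, this step is a Diels-Alder reaction with an alkyne as the dienophile.

The saddle point of this step and the minima on both sides were optimised at B3LYP-D3(BJ)/def2-SVP, and at that saddle point the reacting atoms form a ring of six atoms. The other two levels here are single points on those geometries. How high is the barrier to reach this saddle point? How much energy separates the two sides of the step? And how far do those two numbers differ from one level to another?

Unless something else is named, an energy here is an electronic energy at B3LYP-D3(BJ)/def2-SVP in the gas phase, and a barrier is counted from the separated molecules. For the step as optimised, the calculation finds a barrier in electronic energy above the separated molecules at B3LYP-D3(BJ)/def2-SVP in the gas phase that comes to 5.7 kcal/mol. The step also carries a reaction energy in electronic energy between the separate, relaxed molecules of the two sides at B3LYP-D3(BJ)/def2-SVP in the gas phase that comes to -63.8 kcal/mol.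

The first single point brings a barrier in electronic energy above the separated molecules at M06-2X/6-31G(d)//B3LYP-D3(BJ)/def2-SVP in the gas phase that comes to 8.8 kcal/mol. On the same structures comes a reaction energy in electronic energy between the separate, relaxed molecules of the two sides at M06-2X/6-31G(d)//B3LYP-D3(BJ)/def2-SVP in the gas phase that comes to -69.1 kcal/mol. Going from B3LYP-D3(BJ)/def2-SVP to M06-2X/6-31G(d)//B3LYP-D3(BJ)/def2-SVP, in electronic energy in the gas phase, raises the barrier, counted from the separated molecules, by 3.1 kcal/mol.

The second single point brings a barrier in electronic energy above the separated molecules at PBE0-D3(BJ)/def2-TZVP//B3LYP-D3(BJ)/def2-SVP in the gas phase that comes to 8.8 kcal/mol. Its counterpart for the two sides of the step is a reaction energy in electronic energy between the separate, relaxed molecules of the two sides at PBE0-D3(BJ)/def2-TZVP//B3LYP-D3(BJ)/def2-SVP in the gas phase that comes to -66.1 kcal/mol. Going from B3LYP-D3(BJ)/def2-SVP to PBE0-D3(BJ)/def2-TZVP//B3LYP-D3(BJ)/def2-SVP, in electronic energy in the gas phase, raises the barrier, counted from the separated molecules, by 3.1 kcal/mol.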